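The bonds to be made and broken are named by the atom labels of `N#C[C:6]1=[C:1](C#N)[C@H:5]2[CH2:2][CH2:8][C@@H:7]1[CH:10]=[C:4]2c1ccc(Br)cc1>>N#C[c:6]1[c:1](C#N)[cH:5][c:4](-c2ccc(Br)cc2)[cH:10][cH:7]1.[CH2:2]=[CH2:8]`. The step drawn here, read from left to right, is a retro-Diels-Alder loss of an alkene from a bicyclooctadiene to an arene. Two bonds break, C5-C2 and C7-C8, and no bond forms between atoms that are unbonded in the reactant. C5 and C7 are the two ring-junction carbons of the reactant, and each bears one hydrogen. C5 is bonded to C1, C4 and C2, and C7 is bonded to C6, C10 and C8. The methylene carbons C2 and C8 form a two-carbon bridge between these junctions, joined to each other by a single bond. Both leave the bicycle as ethene, in which C8-C2 rises to a double bond. The six atoms C1, C6, C7, C10, C4 and C5 make up the ring that becomes the arene. In the reactant, this ring holds two double bonds, C1-C6 and C10-C4. In the arene, C5-C1, C5-C4, C6-C7 and C7-C10 gain double-bond character, and C1-C6 and C10-C4 become aromatic ring bonds. C1 and C6 each carry a cyano group, which places the two cyano groups on neighbouring ring carbons. C4 carries a para-bromophenyl group, and C10 bears one hydrogen. Every barrier is taken from the reactant at its lowest located minimum; a solvent model enters by single points alone, on the geometries optimised in the gas phase; the level is B3LYP-D3(BJ)/def2-SVP throughout, and the kind of energy is electronic. In the gas phase this step's barrier is 30.9 kcal/mol; in a conductor-like polarizable continuum model of toluene it is 30.4 kcal/mol: the change of medium shifts the barrier by -0.5 kcal/mol. Among the steps counted for the class, 158 in all, this change of medium moves the barrier by -0.4 kcal/mol in the median; -0.6 kcal/mol to -0.1 kcal/mol covers eight of ten steps; this step, itself counted, lies within that span. If a further step of this class is in question, the barrier in the conductor-like model of toluene is estimated as the one in the gas phase less 0.4 kcal/mol, plus or minus 0.3 kcal/mol (so far does the span reach from its median); what the margin covers is the shift's spread among the counted steps, not a model's error; the margin of this class is larger than half of its median shift (0.3 kcal/mol against 0.4 kcal/mol): in eight of ten counted steps the barrier shifts the same way, by -0.6 kcal/mol at one end and -0.1 kcal/mol at the other. Worked through for this step, 30.9 kcal/mol less 0.4 kcal/mol equals 30.5 kcal/mol, and the calculation in the conductor-like model of toluene has 30.4 kcal/mol, and that leaves 0.1 kcal/mol, inside the margin; the barrier in the gas phase, left as it is, lies 0.5 kcal/mol from the value computed in the conductor-like model of toluene.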